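`CC(C)(C)[NH:1][C:8](=O)[N:9]1[CH2:2][CH2:4][CH:7]([c:5]2nc(-c3ccc(F)cc3)no2)[CH2:6][CH2:3]1`

The part that moves here is the saturated ring C3-C6-C7-C4-C2-N9, with N9 as its nitrogen and carbons everywhere else.

`CC(C)(C)[NH:1][C:8](=O)[N:9]1[CH2:2][CH2:4][CH:7]([c:5]2nc(-c3ccc(F)cc3)no2)[CH2:6][CH2:3]1`

Reading outward from that ring, N9 carries the carbonyl carbon C8, and C8 carries an oxygen and the nitrogen N1, which holds the tert-butyl group. Across the ring, C7 carries C5, a carbon of the oxadiazole ring, and that ring holds the fluorophenyl group at its far side. The motion is a piperidine ring leaving its chair. Start and end are drawn alike, and every bond stays in place. The neural network potential OrbMol v2 yielded both energies and geometries. First comes the blind forecast, made from the drawing and the motion alone.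

The forecaster began from the crest: the ring atoms had to pass through a half-chair-like arrangement with several torsions nearly eclipsed, and a saturated carbon ring of this kind usually paid a fair price for that. Two features looked likely to cut the cost. N9 carried the urea carbonyl C8 and was almost flat and conjugated, so the torsions around it were already soft, and the forecaster placed the flattened part of the crest near N9, with C2 and C3 adjusting easily. The start also looked like the less favoured chair, with the oxadiazole on C7 turning edge-on to limit contact with axial hydrogens, yet the forecaster still took the start to be raised a little and saw that strain going early on the way out. Against this stood the strain between the urea's carbonyl oxygen or amide hydrogen side and the equatorial hydrogens on C2 and C3, but it changed little along the path and was given almost no weight. The tert-butyl group and the fluorophenyl ring were treated as distant spectators that only rotated slightly. The forecaster therefore committed to a barrier only a little below the usual cost for the plain carbon ring.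

Now the calculation. C5 on C7 is axial in the starting chair. The path starts from this chair, which need not be the lower one. What does the ring turn into? From the chair the ring goes over to a twist-boat. How much does it pucker along the way? The total pucker of the ring is 0.54 Å in the chair, 0.59 Å at the saddle and 0.76 Å in the twist-boat. What happens at N9? The angle sum at N9 is about 355° in the chair, 359° in the transition structure and about 355° in the twist-boat. And about the bond to the carbonyl carbon? The departure from flat about C8-N9 is about 0° at the saddle. The zero is the starting form, with gas-phase electronic energy. The climb from the start to the crest carries a barrier of 4.9 kcal/mol. The barrier belongs to one initial conformer. And the far end of the path? End minus start comes to 0.1 kcal/mol, and the two count as level. A note on where these energies come from. The potential imitates ωB97M-V in def2-TZVPD. Then the verdict on the forecast. On the barrier the forecaster gave 9.3 kcal/mol, which is 4.4 kcal/mol too high. For these notes, the map stops here. Other ways out of this chair, and the other chair, were not computed.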